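What sits where, read off the drawing: `N#C[C:7]1=[C:11](C#N)[C@H:6]2[CH2:2][CH2:5][C@@H:1]1[CH:4]=[C:10]2c1cc(F)cc(F)c1>>N#C[c:7]1[c:11](C#N)[cH:6][c:10](-c2cc(F)cc(F)c2)[cH:4][cH:1]1.[CH2:2]=[CH2:5]`. Bridgehead C6 has two ring neighbours that matter: C11, which carries a cyano group, and C10, which carries the difluorophenyl group. Bridgehead C1 sits next to C7, which has the second cyano group, and next to C4, which carries a hydrogen. C2 and C5 are the bridge between the two bridgeheads, with C2 on C6 and C5 on C1. C6-C2 and C1-C5 break and C5-C2 rises to a double bond. The two bridge carbons leave as `C=C`, and the rest becomes `N#Cc1ccc(-c2cc(F)cc(F)c2)cc1C#N`.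

As drawn, from left to right, this step is a retro-Diels-Alder loss of an alkene from a bicyclooctadiene to an arene.

The forecaster reasoned that the new arene ring should make the step release energy. It also expected the two cyano groups and the difluorophenyl group to add a little through conjugation with that ring. For the climb, the forecaster thought that the arene ring should develop early along the path and ease the cleavage. The two breaking bonds would still have to stretch at the saddle point, so a barrier should remain.

For the numbers, what follows is electronic energy at ωB97M-V/def2-TZVP on geometries from B3LYP-D3(BJ)/def2-SVP in the gas phase wherever nothing else is named, with each barrier counted from the reactant at its lowest located minimum. The calculation gives a 36.7 kcal/mol barrier in electronic energy above the reactant at its lowest located minimum at ωB97M-V/def2-TZVP//B3LYP-D3(BJ)/def2-SVP in the gas phase. The blind forecast of 28.0 kcal/mol for the barrier in electronic energy above the reactant at its lowest located minimum at ωB97M-V/def2-TZVP//B3LYP-D3(BJ)/def2-SVP in the gas phase came out 8.7 kcal/mol too low.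

That is one number for the saddle point, and the other kinds of energy come next. With zero-point energy added, the climb stands at a 33.8 kcal/mol barrier in electronic energy with zero-point energy above the reactant at its lowest located minimum at ωB97M-V/def2-TZVP//B3LYP-D3(BJ)/def2-SVP in the gas phase. Enthalpy brings a 34.1 kcal/mol barrier in enthalpy above the reactant at its lowest located minimum at ωB97M-V/def2-TZVP//B3LYP-D3(BJ)/def2-SVP in the gas phase. The harmonic free energy comes out as a 33.6 kcal/mol barrier in free energy (harmonic, 1 atm) above the reactant at its lowest located minimum at ωB97M-V/def2-TZVP//B3LYP-D3(BJ)/def2-SVP in the gas phase. As a cross-check, going from electronic energy to free energy (harmonic, 1 atm) at B3LYP-D3(BJ)/def2-SVP in the gas phase lowers the barrier, counted from the reactant at its lowest located minimum, by 3.1 kcal/mol. Switching the standard state gives a 33.6 kcal/mol barrier in free energy (harmonic, 1 M) above the reactant at its lowest located minimum at ωB97M-V/def2-TZVP//B3LYP-D3(BJ)/def2-SVP in the gas phase.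

Low modes after Grimme means that each vibration's entropy lies between that of a harmonic oscillator and that of a free rotor, the softer the vibration the closer to the rotor, while zero-point energy and enthalpy stay harmonic. That treatment gives a 33.5 kcal/mol barrier in free energy (low modes after Grimme, 1 atm) above the reactant at its lowest located minimum at ωB97M-V/def2-TZVP//B3LYP-D3(BJ)/def2-SVP in the gas phase. Its standard-state partner is a 33.5 kcal/mol barrier in free energy (low modes after Grimme, 1 M) above the reactant at its lowest located minimum at ωB97M-V/def2-TZVP//B3LYP-D3(BJ)/def2-SVP in the gas phase.

Now where the step leads. The path ends on a reaction energy in electronic energy between the minima at the two ends of the path at B3LYP-D3(BJ)/def2-SVP in the gas phase that comes to 0.4 kcal/mol. The second entry is a reaction energy in electronic energy between the minima at the two ends of the path at ωB97M-V/def2-TZVP//B3LYP-D3(BJ)/def2-SVP in the gas phase that comes to 3.6 kcal/mol. The separated pair has a reaction energy in electronic energy between the separate, relaxed molecules of the two sides at ωB97M-V/def2-TZVP//B3LYP-D3(BJ)/def2-SVP in the gas phase that comes to 7.2 kcal/mol. The blind forecast of -25.0 kcal/mol for the reaction energy in electronic energy between the separate, relaxed molecules of the two sides at ωB97M-V/def2-TZVP//B3LYP-D3(BJ)/def2-SVP in the gas phase came out 32.2 kcal/mol too low.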